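The bonds to be made link the two molecules of `O=[C:7]=[CH2:6].BrC=[C:4]=[O:1]>>O=[C:7]1[CH2:6]/[C:4](=C\Br)[O:1]1`: C6-C4 forms and C7-O1 forms, and in the same step C6-C7 drops to a single bond and C4-O1 drops to a single bond. As drawn, from left to right, this step is a [2+2] cycloaddition of two ketenes to a 4-alkylidene beta-lactone (the diketene type).

The molecule `[CH2:6]=[C:7]=O` is the parent ketene. Its central carbon, C7, carries a terminal oxygen atom through one double bond and is joined through a second double bond to C6, a methylene end with two hydrogens. The molecule `[O:1]=[C:4]=CBr` is bromoketene. Its central carbon, C4, carries O1 through one double bond, and its second double bond goes to a carbon that bears one hydrogen and the bromine.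

The two molecules therefore meet through different kinds of double bond: the parent ketene uses its carbon-carbon double bond, C6-C7, and bromoketene uses its carbon-oxygen double bond, C4-O1. The new links cross between these two pairs of atoms. The methylene carbon C6 is joined to the central carbon of bromoketene, C4, and the central carbon of the parent ketene, C7, is joined to the oxygen atom O1.

The product as drawn is `O=[C:7]1[CH2:6]/[C:4](=C\Br)[O:1]1`, with a ring of four atoms that runs from C7 to C6, on to C4, on to O1 and back to C7. Both atom pairs of the old double bonds stay bonded in this ring, so the drawn change breaks no bond.

The groups at the four ring atoms can be read off the same structure. C7 keeps its terminal oxygen atom through a double bond, and it now also holds the ring oxygen O1. C6 keeps its two hydrogens and stands between C7 and C4. O1 bears nothing beyond its two ring neighbours. C4 keeps its double bond to the outer carbon, which lies outside the ring and still carries its hydrogen and the bromine. The bromine therefore stands one atom away from C4, on the carbon next to it, and on none of the ring atoms.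

How far a bond has come means the share that it has made of its change in Wiberg bond order between the path's two ends; energies are electronic, at B3LYP-D3(BJ)/def2-SVP, in the gas phase, counted from the complex of the two partners. The barrier comes to 18.3 kcal/mol, the reaction energy to -27.7 kcal/mol. The saddle point has C6-C4 at 1.64 Å (bond order 0.73) and C7-O1 at 2.42 Å (bond order 0.14). There the two forming bonds have come 43% of their way on the mean; in its class, 251 steps computed alike, the median is 33% and eight of ten lie between 26% and 44%: this step lies at the upper edge of that span. Halved at the median of their reaction energies, -30.8 kcal/mol, these steps show a median of 28% at the saddle points of the more downhill half and of 39% in the other half: in this class the bonds have come less far at the saddle points of the more downhill steps; this step is of the less downhill half. Three classes computed alike, in the order of their median reaction energies, each with that median and with the median of how far the bonds have come at its saddle points: a 1,3-dipolar cycloaddition of an azide to an alkyne, 145 steps: -66.6 kcal/mol, 22%; this step's class, 251 steps: -30.8 kcal/mol, 33%; a [2+2] cycloreversion of a beta-lactam to an alkene and an isocyanate, 34 steps: +13.8 kcal/mol, 66%. Over the steps of this step's class the bond in C6-C4's place is the further along at the saddle point in 97 of every 100, the one in C7-O1's place in 0; in 3 the two are level or no call can be made; in this step C6-C4 is the further along.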